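`Br[c:7]1[cH:6][cH:8]o[cH:3]1.O=C(C(F)(F)F)[CH:9]=[CH2:1]`

The ring in which the bonds change has six atoms at the saddle point: C8, C6, C7 and C3 from the bromofuran `Br[c:7]1[cH:6][cH:8]o[cH:3]1`, plus C1 and C9 from the vinyl ketone `O=C(C(F)(F)F)[CH:9]=[CH2:1]`. Reading round it: C1 is the methylene end of the alkene, C9 is the carbon that carries the trifluoroacetyl group, C3 and C8 are the two ring carbons next to the furan oxygen, and C7 carries the bromine.

Two bonds form, C8-C1 and C3-C9. In the drawn structures C1-C9 drops to a single bond, C8-C6 drops to a single bond and C7-C3 drops to a single bond, while C6-C7 rises to a double bond. That gives `O=C([C@H:9]1[CH2:1][C@H:8]2[CH:6]=[C:7](Br)[C@@H:3]1O2)C(F)(F)F`, an oxygen-bridged bicycle with the bromine on the remaining alkene, next to the bridgehead C3. The saddle point is the endo one, with the enone s-cis.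

Note to self on conventions: the level is B3LYP-D3(BJ)/def2-SVP in the gas phase and the energies are given in electronic energy, unless something else is named; a barrier is counted from the separated molecules. Saddle point and minima were optimised there once; the other three levels are single points on those structures.

What I want to remember: how much does the barrier differ when only the basis set is exchanged? What does each of the other two levels do to it?

Basis set, keeping the same functional: going from B3LYP-D3(BJ)/def2-SVP to B3LYP-D3(BJ)/def2-TZVP//B3LYP-D3(BJ)/def2-SVP, in electronic energy in the gas phase, raises the barrier, counted from the separated molecules, by 3.9 kcal/mol. Next level: going from B3LYP-D3(BJ)/def2-SVP to M06-2X/6-31G(d)//B3LYP-D3(BJ)/def2-SVP, in electronic energy in the gas phase, raises the barrier, counted from the separated molecules, by 2.1 kcal/mol. Third one: going from B3LYP-D3(BJ)/def2-SVP to ωB97X-D/def2-SVP//B3LYP-D3(BJ)/def2-SVP, in electronic energy in the gas phase, raises the barrier, counted from the separated molecules, by 3.7 kcal/mol.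

Now the barriers themselves, same order: keeping the structures of the saddle point and of the minima on both sides as B3LYP-D3(BJ)/def2-SVP gave them, the barrier in electronic energy above the separated molecules in the gas phase is 7.5 kcal/mol at B3LYP-D3(BJ)/def2-SVP, 11.4 kcal/mol at B3LYP-D3(BJ)/def2-TZVP, 9.6 kcal/mol at M06-2X/6-31G(d) and 11.2 kcal/mol at ωB97X-D/def2-SVP.

How does the energy of the whole step come out across these levels? At the geometry's own level the step has a reaction energy of -13.9 kcal/mol in electronic energy between the separate, relaxed molecules of the two sides at B3LYP-D3(BJ)/def2-SVP in the gas phase. With the other basis set the calculation gives a reaction energy of -8.3 kcal/mol in electronic energy between the separate, relaxed molecules of the two sides at B3LYP-D3(BJ)/def2-TZVP//B3LYP-D3(BJ)/def2-SVP in the gas phase. Then comes a reaction energy of -19.5 kcal/mol in electronic energy between the separate, relaxed molecules of the two sides at M06-2X/6-31G(d)//B3LYP-D3(BJ)/def2-SVP in the gas phase. The remaining entry is a reaction energy of -18.9 kcal/mol in electronic energy between the separate, relaxed molecules of the two sides at ωB97X-D/def2-SVP//B3LYP-D3(BJ)/def2-SVP in the gas phase. Outside that comparison, ωB97M-V/def2-TZVP, which benchmarks usually find more accurate, gives this step a barrier of 13.0 kcal/mol and a reaction energy of -17.0 kcal/mol on the same geometries.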